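Which bonds have to be made and broken, by atom label, in the step `CC(C)[N:4]([C:3](C)=[O:8])[SiH3:9]>>CC(C)/[N:4]=[C:3](\C)[O:8][SiH3:9]`? As drawn, from left to right, this step is a 1,3-shift of a silyl group from nitrogen to oxygen. Si9-O8 is the new bond on the product side, and Si9-N4 is gone from it. The reactant is an amide: C3 bears a methyl group and a double bond to O8, and N4 bears the silyl group and an isopropyl group besides its bond to C3. The product is a silyl imidate, with the silyl group on O8. Here N4-C3 rises to a double bond and C3-O8 drops to a single bond. O8 has two neighbours, C3 and Si9, and N4 has two neighbours, C3 and the isopropyl group. The isopropyl group on N4 is drawn on the same side of the N4-C3 double bond as the methyl group on C3, opposite O8. Both levels are run on one set of geometries, from B3LYP-D3(BJ)/def2-SVP; each reaction energy is taken between the reactant and the product, each at its lowest located minimum; the comparison is of electronic energies in the gas phase. At B3LYP/def2-SVP this step's reaction energy is 2.0 kcal/mol; at B3LYP-D3(BJ)/def2-SVP it is 4.3 kcal/mol: the reaction energy shifts by +2.3 kcal/mol. Among the 198 steps counted for this class, the median shift is +1.9 kcal/mol and eight of ten fall between +1.0 kcal/mol and +3.6 kcal/mol; this step, one of those counted, lies inside that span. For a further step in this class, the reaction energy at B3LYP-D3(BJ)/def2-SVP is estimated as the one at B3LYP/def2-SVP plus 1.9 kcal/mol, allowing 1.7 kcal/mol, as far as that span reaches from the median; the margin is on the shift between the two levels alone, not on how accurate either level is. This step by the rule: 2.0 kcal/mol plus 1.9 kcal/mol comes to 3.9 kcal/mol, where B3LYP-D3(BJ)/def2-SVP gives 4.3 kcal/mol, a gap of 0.4 kcal/mol, inside the margin.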